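Let us put the two molecules on the board: the nitro member `C[Si:4](C)(C)[C@H:8]1[CH:9]=[CH:1][C:2]([N+](=O)[O-])=[CH:6]1` and the ethoxy member `CCO[C:2]1=[CH:6][C@@H:8]([Si:4](C)(C)C)[CH:9]=[CH:1]1`. Each is a ring of five carbons with a trimethylsilyl group on one ring carbon and one further group on another. The silicon Si4 sits on C8, and C8 is joined to C6 and C9. The group that varies sits on C2, between C1 and C6. So C2 stands two bonds away from both C8 and C9, and it gains no bond to silicon and loses none. In the step, Si4-C8 breaks and Si4-C9 forms, with silicon moving to the neighbouring ring carbon. C8-C6 rises to a double bond and C1-C2 rises to a double bond, while C9-C1 drops to a single bond and C2-C6 drops to a single bond.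

The forecaster pictured silicon bridging C8 and C9 with negative charge spread over the ring. The forecaster reasoned that a nitro group on C2 would drain that charge. An ethoxy group on the same carbon would push density into the ring. The forecaster concluded that the nitro member would have the lower barrier. The forecaster thought the distance from C2 to C8 and C9 would keep the gap limited.

Barriers are counted from the reactant at its lowest located minimum; unless something else is named they are given in electronic energy, in the gas phase, at ωB97M-V/def2-TZVP//B3LYP-D3(BJ)/def2-SVP. The blind forecast that the nitro member would have the lower barrier holds: the barrier in electronic energy above the reactant at its lowest located minimum at ωB97M-V/def2-TZVP//B3LYP-D3(BJ)/def2-SVP in the gas phase for the nitro member, 12.2 kcal/mol, is lower than that for the ethoxy member, 17.1 kcal/mol. Concerning the gap itself, the blind forecast of 3.0 kcal/mol for the gap by which the nitro member would lie below the other, both barriers taken in electronic energy above the reactant at its lowest located minimum at ωB97M-V/def2-TZVP//B3LYP-D3(BJ)/def2-SVP in the gas phase, came out 1.9 kcal/mol too small, which counts as a hit. In the calculation, the barrier in electronic energy above the reactant at its lowest located minimum at ωB97M-V/def2-TZVP//B3LYP-D3(BJ)/def2-SVP in the gas phase of the ethoxy member lies 4.9 kcal/mol above that of the nitro member.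

Now we go to the two saddle points and look at each bond in turn. Charges are IAO charges and bond orders are Wiberg bond orders in the IAO basis, at B3LYP-D3(BJ)/def2-SVP. We begin with the bond that forms: Si4-C9 at the transition state of the ethoxy member, 2.20 Å, is shorter than that bond at the transition state of the nitro member, 2.24 Å. Then comes the bond that breaks, along with the two carbons that trade silicon: the two members are about the same in the Si4-C8 distance, the charge on C8 and the charge on C9, all at the transition state. On silicon itself, the charge on Si4 at the transition state of the nitro member, 1.15 e, is more positive than that at the transition state of the ethoxy member, 1.12 e.

Taking the two bonds of one member at a time, Si4-C9 at the transition state of the nitro member, 2.24 Å, and Si4-C8, 2.24 Å, are about the same. Si4-C8 and Si4-C9 are about equally far along at the transition state of the nitro member. For the second member, Si4-C9 at the transition state of the ethoxy member, 2.20 Å, and Si4-C8, 2.21 Å, are about the same. Si4-C8 and Si4-C9 are about equally far along at the transition state of the ethoxy member. As for the position on the path, the transition state is central in both members.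

Where the step ends, the reaction energy in electronic energy between the separate, relaxed molecules of the two sides at ωB97M-V/def2-TZVP//B3LYP-D3(BJ)/def2-SVP in the gas phase for the nitro member, 0.0 kcal/mol, and that for the ethoxy member, 0.0 kcal/mol, are about the same. Finally we look at the method used for the geometries: the barrier in electronic energy above the reactant at its lowest located minimum at B3LYP-D3(BJ)/def2-SVP in the gas phase for the ethoxy member, 17.8 kcal/mol, is higher than that for the nitro member, 13.7 kcal/mol.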